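Two groups cap the chain in `C([CH:4]=[O:5])[CH2:8][CH2:2][OH:7]>>[O:7]=[CH2:2].C1[CH:4]([OH:5])[CH2:8]1`: an aldehyde at one end and a primary alcohol at the other. The steps of one class all share one pattern of changing bonds between the same elements; in this step a carbon-carbon bond forms, a hydrogen-oxygen bond forms, a carbon-carbon bond breaks, a hydrogen-oxygen bond breaks, a carbon-oxygen single bond becomes a double bond and a carbon-oxygen double bond becomes a single bond; the members are steps that start from one molecule, taken from two public data sets and computed anew. Membership goes by the changing bonds and by which of them share an atom, not by what else the molecule bears; the largest member has 10 non-hydrogen atoms.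

The starting molecule `[O:5]=[CH:4]C[CH2:8][CH2:2][OH:7]` is an open chain of four carbons. C4 is the aldehyde carbon, doubly bonded to O5 and carrying one hydrogen. An unlabelled methylene joins C4 to C8, which is also a methylene. C8 is bonded to C2, the methylene that bears the hydroxyl group made up of O7 and H7. Two bonds break: C2-C8 in the chain and O7-H7 in the hydroxyl group. H7 passes to O5, where the new O5-H7 bond forms, and C4-O5 drops to a single bond. C2-O7 rises to a double bond, and these two atoms make up formaldehyde, `[CH2:2]=[O:7]`. The new bond C8-C4 closes a three-membered ring with the unlabelled methylene, which gives cyclopropanol, `[OH:5][CH:4]1C[CH2:8]1`, with the hydroxyl group on C4. At the saddle point the reacting atoms C4, O5, H7, O7, C2 and C8 form a ring of six atoms.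

Both barriers are electronic energies in the gas phase, counted from the minimum at the reactant end of the path, on geometries from B3LYP-D3(BJ)/def2-SVP. This step's barrier reads 63.0 kcal/mol at B3LYP/def2-SVP and 62.8 kcal/mol at B3LYP-D3(BJ)/def2-SVP, a move by -0.2 kcal/mol. Its class, 178 steps computed alike, has a median of -0.9 kcal/mol for that change, with eight of ten from -1.9 kcal/mol to 0.0 kcal/mol: this step lies inside that span. Here the allowance outweighs the class's median move, -0.9 kcal/mol; the barrier at B3LYP-D3(BJ)/def2-SVP of a next step computed alike is estimated by its barrier at B3LYP/def2-SVP with the class's median added, give or take 1.0 kcal/mol: the sum lay that near in eight of ten or more of the steps counted. Taken as it is, this step's barrier at B3LYP/def2-SVP misses the one at B3LYP-D3(BJ)/def2-SVP by 0.2 kcal/mol; adding the median gives 62.1 kcal/mol and leaves 0.7 kcal/mol: within the allowance; on this step the median added makes the miss larger, not smaller. The 178 steps counted include this step.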